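`C[CH:7]=[CH2:6].N#C[CH:2](N)[NH2:3]`

Which of C7-H2, C6-H3, H2-C2 and H3-N3 have to be made and which have to be broken in `C[CH:7]=[CH2:6].N#C[CH:2](N)[NH2:3]>>[H]/[N:3]=[C:2](/N)C#N.C[CH2:7][CH3:6]`?

The steps of one class all share one pattern of changing bonds between the same elements; in this step two carbon-hydrogen bonds form, a carbon-hydrogen bond breaks, a hydrogen-nitrogen bond breaks, a carbon-nitrogen single bond becomes a double bond and a carbon-carbon double bond becomes a single bond; the members are steps that start from two molecules, taken from a public data set and computed anew. Of a structure only the changing bonds, and which of them have an atom in common, decide on membership; 10 non-hydrogen atoms is the largest member's size.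

C7-H2 and C6-H3 have to be made, and H2-C2 and H3-N3 have to be broken. Let us take the two molecules one at a time. Neither carries a formal charge, and neither contains a ring. One of them, `C[CH:7]=[CH2:6]`, is propene: C7 is the alkene carbon that bears the methyl group and one hydrogen, and C6 is the methylene end. The other, `N#C[CH:2](N)[NH2:3]`, has its reacting atoms at a saturated carbon, C2, which bears the cyano group, two amino groups and the hydrogen H2. The nitrogen of one of these amino groups is N3, and it bears H3 and one further hydrogen. In the same step, C7-C6 drops to a single bond and C2-N3 rises to a double bond. At the saddle point the reacting atoms C7, H2, C2, N3, H3 and C6 form a ring of six atoms. One product is propane, with a new hydrogen on each of C7 and C6. The other is an imine: N3 now bears one hydrogen and a double bond to C2, and C2 bears the cyano group and the amino group.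

The two barriers told here count from the separated molecules; in this class two molecules meet at the saddle point; all at B3LYP-D3(BJ)/def2-SVP in the gas phase, the geometries and harmonic frequencies too. Vibrations keep half a quantum each even at absolute zero: the zero-point energy; its change on the way to the saddle point goes into the barrier. In electronic energy the barrier is 28.4 kcal/mol, with zero-point energy 25.6 kcal/mol: this step's correction comes to -2.8 kcal/mol. 51 steps of the class are counted: their median correction is -3.2 kcal/mol, and four of five run from -3.7 kcal/mol to -2.8 kcal/mol; this step's correction lies at the upper end of that range. Taking 3.2 kcal/mol off the electronic barrier of each of these steps gave the one with zero-point energy to within 0.5 kcal/mol in at least four cases in five: the margin to keep. Here: 28.4 kcal/mol less 3.2 kcal/mol leaves 25.2 kcal/mol, against 25.6 kcal/mol computed: 0.4 kcal/mol apart, inside the margin. B3LYP-D3(BJ)/def2-SVP puts this step's electronic barrier too low: on the same geometries ωB97M-V/def2-TZVP gives 42.0 kcal/mol.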